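On the board stands `[c:1]1([s:4]cc[c:5]1[CH2:2]C)-[c:6]1[n:3]n(CCn2cncc2)c(=O)c2cccc[c:7]12`, molecule A, and we walk it from the imidazole at one end: an ethylene chain leads to a ring nitrogen of a phthalazinone, we pass the carbonyl and the fused benzene ring, and we arrive at C6, which is bonded to C1 of a thiophene carrying an ethyl group at C5. The geometries and energies were computed with OrbMol v2, which is a neural network potential. Beside it we draw `[s:10]1[c:13](-[c:9]2[n:14]nc(SC)[n:8]2[CH2:11]CCC)[c:12]2CCCC(c2c1SC)=O`, molecule B, and we walk from the tail of its butyl chain to N8 of a triazole, whose other carbon holds a methylthio group, and on to C9, which is bonded to C13 of a thiophene that carries another methylthio group and is fused at C12 to a cyclic ketone. The step, each time, is a biaryl-type turn through the plane. Each axis joins a thiophene to a nitrogen heterocycle, yet the neighbours swap sides: in molecule A the alkyl chain hangs on the thiophene and the fused ring belongs to the heterocycle, while in molecule B the chain hangs on the heterocycle and the fused ring belongs to the thiophene. Of the four atoms beside the axis of molecule A, S4 is bare, C5 bears a methylene carbon, N3 is bare and C7 belongs to a fused ring. Around C9-C13 of molecule B, C12 belongs to a fused ring, S10 is bare, N8 bears a methylene carbon and N14 is bare. The molecules differ in more than the groups next to the axis. We swing the thiophene about its bond to the phthalazinone and follow each neighbour. At the transition state C5 of molecule A faces N3 and S4 faces C7. Before the turn the twist about C1-C6 of molecule A is about 70°, at the saddle point 2°, after the turn about 55°. Where C5 of molecule A passes N3, the nearest approach is H2···N3 at 2.38 Å. Barriers count from the starting form, in gas-phase electronic energy. We write down a 7.8 kcal/mol barrier for molecule A. A single starting conformer stands behind each barrier. The second minimum of molecule A sits 1.2 kcal/mol above the first. The potential aims to copy ωB97M-V with def2-TZVPD. Now we swing the triazole against its thiophene partner. In the flat form of molecule B N8 lines up with S10, and N14 with C12. The twist of one ring against the other of molecule B moves from about 55° through 1° in the transition state to about 45°. Where N8 of molecule B passes S10, H11···S10 closes to 2.58 Å in the transition structure. The board now carries a barrier of 2.1 kcal/mol for molecule B. A single saddle point was located for each molecule, and others may exist. The end of molecule B lies at 0.9 kcal/mol against the start, which counts as level. Which of the barriers stands taller? Molecule A has the higher barrier, 5.7 kcal/mol above that of molecule B.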